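In `[BH3-:5][NH3+:7].FC(F)[C:9](c1ccccn1)=[O:8]>>[BH2:5][NH2:7].FC(F)[C@H:9](c1ccccn1)[OH:8]`, H7-O8 and H5-C9 form, and H7-N7 and B5-H5 break. The step drawn here, read from left to right, is a transfer of two hydrogens from an amine borane to a carbonyl group. The amine borane `[BH3-:5][NH3+:7]` has a single bond between boron B5 and nitrogen N7. B5 carries three hydrogens, H5 among them, and a formal negative charge; N7 carries three hydrogens, H7 among them, and a formal positive charge. The second reactant, `[O:8]=[C:9](c1ccccn1)C(F)F`, is a ketone. Its carbonyl carbon C9 is double-bonded to O8 and bears a difluoromethyl group and a pyridine ring, a six-membered ring with one nitrogen, joined to C9 through the ring carbon next to that nitrogen. On the reactant side, neither C9 nor O8 has a hydrogen. In the product `[OH:8][C@@H:9](c1ccccn1)C(F)F`, an alcohol, the former H5 stands on C9 and the former H7 on O8, and O8 is the oxygen of a hydroxyl group. C9-O8 drops to a single bond. C9 now has four different substituents, the former H5, O8, the difluoromethyl group and the pyridine ring, and it is drawn as a stereocentre with one defined configuration. The other product, `[BH2:5][NH2:7]`, is aminoborane: B5 and N7 each carry two hydrogens, and neither atom bears a formal charge. The two reaction energies told here are taken between the separate, relaxed molecules of the two sides, as the product side's energy less the reactant side's; the class is one in which two molecules become two others; everything here is at B3LYP-D3(BJ)/def2-SVP in the gas phase, the geometries and harmonic frequencies too. In electronic energy the reaction energy is -28.1 kcal/mol, with zero-point energy -26.9 kcal/mol: this step's correction comes to +1.2 kcal/mol. The correction is a change in zero-point energy, the energy that every vibration keeps even at absolute zero: the product side's less the reactant side's. Whatever the class, over 2,071 computed steps in which two molecules become two others, the largest with 23 non-hydrogen atoms, around a median of +1.2 kcal/mol, four in five of the corrections lie from -0.2 kcal/mol to +1.8 kcal/mol; for a similar step of a class not counted here: add 1.2 kcal/mol to its electronic reaction energy; margin 1.4 kcal/mol. A step run backwards has the opposite correction, though, so that estimate holds only for steps like those counted. The 296 steps counted for this class have their median correction at +1.7 kcal/mol, and four in five of the corrections lie between +1.1 kcal/mol and +2.2 kcal/mol; the step told here stands inside that range. The reaction energy with zero-point energy of a further step of this class is estimated by its electronic reaction energy plus 1.7 kcal/mol, the margin being 0.6 kcal/mol, as far as that range reaches from the median; such a margin covers the correction alone and says nothing of how accurate either reaction energy is. For this step the coarser estimate, -26.9 kcal/mol, meets the computed value to the tenth. The class's rule yields -28.1 kcal/mol plus 1.7 kcal/mol, that is -26.4 kcal/mol, and leaves 0.5 kcal/mol to the computed -26.9 kcal/mol: inside the class's margin of 0.6 kcal/mol; the nearer estimate is the coarser one.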